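How far along its path does the saddle point lie when this bicyclic compound gives off dinitrogen, and does the step go with its class?

Good question, and the place to begin is the groups on and next to the reacting atoms, as drawn in this reaction: `COC(=O)[C@H]1[C@H](N(C)C)[C@H:9]2[CH:1]=[N:7][C@@H:5]1[N:6]=[N:2]2>>COC(=O)[C@H]1[C@H](N(C)C)[CH:9]=[CH:1][N:7]=[CH:5]1.[N:2]#[N:6]`. The carbon C9 bears one hydrogen and no other substituent. Its neighbours are C1, N2 and a ring carbon that bears a dimethylamino group. The carbon C5 likewise bears one hydrogen and no other substituent, and its neighbours are N7, N6 and a ring carbon that bears a methyl ester group. Those two substituted carbons are bonded to each other, and each of them also carries one hydrogen. N2 and N6 are joined by a double bond and bear no substituent. C1 and N7 are joined by a double bond as well, and C1 bears one hydrogen.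

The step drawn here, read from left to right, is a retro-Diels-Alder loss of dinitrogen from the bicyclic adduct of an azine and an alkene.

Now let us go through the step atom by atom. In the reactant, C9 and C5 are the two bridgeheads, joined by three bridges of two atoms each: C1 and N7, N2 and N6, and the two substituted carbons. Each pair of bridges makes a six-membered ring. Two bonds break in this step, C9-N2 and N6-C5. The drawing shows no bond forming between atoms that were unbonded. N2 and N6 leave as dinitrogen, and N2-N6 rises to a triple bond. In what remains, C9-C1 rises to a double bond. C5-N7 also rises to a double bond. N7-C1 drops to a single bond. The product is a single six-membered ring of five carbons and N7, in which the chain C9, C1, N7, C5 is linked up by the two substituted carbons. In that ring the dimethylamino group is still on the carbon next to C9, and the methyl ester group is still on the carbon next to C5.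

Counted from the minimum at the reactant end of the path, the energies are electronic, at B3LYP-D3(BJ)/def2-SVP in the gas phase; how far a bond has come is measured by the share made of its change in Wiberg bond order from end to end of the path. The step has a barrier of 7.4 kcal/mol and a reaction energy of -32.2 kcal/mol. The saddle point has C9-N2 at 1.86 Å (bond order 0.56) and N6-C5 at 1.79 Å (bond order 0.59). At the saddle point the two breaking bonds have come 38% of their way on the mean; its class, 376 steps computed alike, has a median of 39%, with eight of ten from 36% to 42%: this step lies inside that span. Halved at the median of their reaction energies, -35.3 kcal/mol, these steps show a median of 38% at the saddle points of the more downhill half and of 39% in the other half: within a point of each other: in this class the two halves do not part; this step is of the less downhill half. Three classes, computed alike and ordered by their median reaction energies, each with that median and, behind it, the median of how far the bonds have come at its saddle points: this step's own class, 376 steps: -35.3 kcal/mol, 39%; 53 steps of the kind a [2+2] cycloaddition of a ketene with an alkene to a cyclobutanone: -28.4 kcal/mol, 41%; 171 steps of the kind a 1,3-shift of a silyl group from carbon to oxygen: -7.8 kcal/mol, 54%. In this step's class the bonds have come within 3 points of the class's median in eight of ten or more of the steps: so much to allow for on a next step of the class.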